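`FC(F)(F)c1cccc(-c2cnc[c:9]([N:3]=[N+:5]=[N-:6])[n:1]2)c1`

I start with what is drawn. An azide chain of N3, N5 and N6 hangs on the ring carbon C9. The ring nitrogen N1 sits right beside C9. The other neighbour of N1 is a ring carbon that carries a phenyl ring, and that phenyl ring bears a trifluoromethyl group. The central ring has six members, two of them nitrogen.

Here is the step: `FC(F)(F)c1cccc(-c2cnc[c:9]([N:3]=[N+:5]=[N-:6])[n:1]2)c1>>FC(F)(F)c1cccc(-c2cnc[c:9]3[n:3][n:5][n:6][n:1]23)c1`. As drawn, from left to right, this step is an azide-tetrazole ring closure.

I count the drawn changes. N1-N6 forms, and no bond breaks. The chain end N6 has to reach N1, and a new ring closes through C9.

What could be said from the structures alone? The forecaster reasoned that the lowest reactant minimum has the azide turned away from N1, which is probably mistaken, as such azides usually prefer to turn towards the neighbouring ring nitrogen. From that premise it reasoned that the reactive conformer lies above that minimum, and that this cost is folded into the barrier. The forecaster thought the electron-poor ring and its aryl substituent make N1 a weak nucleophile. It expected these effects to push the barrier up. The forecaster pictured a chain that must bend substantially before the new bond has much character. It expected N1-N6 to stay beyond a normal single bond at the saddle point.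

I go to the saddle point now. The optimised structure has N1-N6 measuring 1.93 Å at the transition state, and the path ends with N1-N6 measuring 1.35 Å at the product end of the path. The blind forecast of 1.98 Å for N1-N6 at the transition state came out 0.05 Å too long, which counts as a hit.

How far has each bond come? The charges are IAO charges and the bond orders are of Wiberg's kind, in the IAO basis, at B3LYP-D3(BJ)/def2-SVP. The saddle point carries N1-N6 with a bond order of 0.50 at the transition state, beside C9-N3 with a bond order of 1.21 and N5-N6 with a bond order of 2.05. N1-N6 has covered 40% of the way to its product bond order. I place the saddle point on the path: the transition state is central. Along the path the bonds change in one stage.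

Now the height of the climb. Energies are given in electronic energy at ωB97M-V/def2-TZVP//B3LYP-D3(BJ)/def2-SVP in the gas phase and a barrier is counted from the reactant at its lowest located minimum, unless something else is named. The calculation gives a 20.9 kcal/mol barrier at ωB97M-V/def2-TZVP//B3LYP-D3(BJ)/def2-SVP in the gas phase, in electronic energy, above the reactant at its lowest located minimum. The blind forecast of 25.0 kcal/mol for the barrier in electronic energy above the reactant at its lowest located minimum at ωB97M-V/def2-TZVP//B3LYP-D3(BJ)/def2-SVP in the gas phase came out 4.1 kcal/mol too high.

I also want to see a continuum medium. The barrier, counted from the reactant at its lowest located minimum, falls by 1.9 kcal/mol on the way from the gas phase into the SMD (solvation model based on density) continuum model of acetonitrile, at B3LYP-D3(BJ)/def2-SVP, in electronic energy.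

Where does the step end? I settle that with the closing number, a -1.3 kcal/mol reaction energy at ωB97M-V/def2-TZVP//B3LYP-D3(BJ)/def2-SVP in the gas phase, in electronic energy, between the reactant and the product, each at its lowest located minimum.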